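You have two bonds to make in `O=c1o[cH:8][cH:6][cH:2][c:4]1F.CC(C)(C)[C:1]#[CH:3]>>CC(C)(C)[C:1]1=[CH:3][C@@H:8]2OC(=O)[C@@:4]1(F)[CH:2]=[CH:6]2`: C4-C1 and C8-C3 form, and none of the drawn bonds breaks. Start with the ring, `O=c1o[cH:8][cH:6][cH:2][c:4]1F`. It is a six-membered ring with one oxygen atom in it. The carbonyl carbon stands between that oxygen and C4. What sits on C4? Fluorine. C8 is the ring carbon joined to the ring oxygen, and C2 and C6 link C8 back to C4. Each of C2, C6 and C8 carries a hydrogen.

Now take the alkyne, `CC(C)(C)[C:1]#[CH:3]`. C1 carries the tert-butyl group and C3 carries a hydrogen. Which atom goes where? C1 joins C4 and C3 joins C8, so a new ring closes through C4, C2, C6, C8, C3 and C1. What happens to the bonds already there? C1-C3 drops from a triple to a double bond, C2-C6 rises to a double bond, and C4-C2 and C6-C8 drop to a single bond.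

Does anything leave? No: every atom of both reactants stands in the product. There C4 has four neighbours: C1, C2, fluorine and the carbonyl carbon. C8 has four as well: C3, C6, the ring oxygen and a hydrogen. The ring oxygen and the carbonyl carbon stay joined and link C8 to C4.

As drawn, from left to right, this step is a Diels-Alder reaction of a 2-pyrone with an alkyne.

Now to the calculation. The level is B3LYP-D3(BJ)/def2-SVP in the gas phase and the energies are given in electronic energy, unless something else is named; a barrier is counted from the complex of the two partners. Bond orders are Wiberg bond orders in the IAO basis and charges are IAO charges. The path has a single stage.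

Look at the two bonds you are making, C4-C1 and C8-C3. 1% into the stretch of the path in which the bonds change, the electronic energy at B3LYP-D3(BJ)/def2-SVP in the gas phase stands at 13.4 kcal/mol above the complex of the two partners; C4-C1 is 2.81 Å long (bond order 0.04), C8-C3 is 2.54 Å long (0.07).

Where does the transition state lie? The transition state comes at 34% of the stretch of the path in which the bonds change. How far have the bond changes come there? Judged by how far the bond changes have come at the transition state, 33% on average (under 40% early, over 60% late), the transition state is early; the per cent of the stretch says where it lies on the way, which is another measure. And how high is it? This path has a barrier in electronic energy above the complex of the two partners at B3LYP-D3(BJ)/def2-SVP in the gas phase that comes to 23.7 kcal/mol. Beside it stands a barrier in electronic energy above the complex of the two partners at ωB97M-V/def2-TZVP//B3LYP-D3(BJ)/def2-SVP in the gas phase that comes to 27.1 kcal/mol.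

What do C4-C1 and C8-C3 look like near the close of the stretch? 99% into the stretch of the path in which the bonds change, the electronic energy at B3LYP-D3(BJ)/def2-SVP in the gas phase stands at 19.5 kcal/mol below the complex of the two partners; C4-C1 is 1.71 Å long (bond order 0.87), C8-C3 is 1.54 Å long (0.98). At 99% of that stretch the path is not yet at its end: the energy there lies 12.0 kcal/mol above the minimum at the product end of the path. The step has a reaction energy in electronic energy between the minima at the two ends of the path at B3LYP-D3(BJ)/def2-SVP in the gas phase that comes to -31.5 kcal/mol.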